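Read `[CH2:1]=[S+:6][O-:3].C[C:2]#[C:9]C(F)F>>C[C:2]1=[C:9](C(F)F)[CH2:1][S:6][O:3]1` for the bonds to be made and broken, and you find C1-C9 and O3-C2 as the new ones. The step drawn here, read from left to right, is a 1,3-dipolar cycloaddition of a sulfine (a thiocarbonyl oxide) to an alkyne. Start with the sulfine. Its methylene carbon C1 bears two hydrogens and is drawn with a double bond to S6; S6 carries the formal positive charge and is joined to O3, which carries the formal negative charge. C1 and O3 are the two ends of the dipole, with S6 between them. And the alkyne? C2 and C9 are joined by a triple bond; C2 bears a methyl group and C9 a difluoromethyl group, with two fluorines and one hydrogen on its carbon. Which end goes to which carbon? As drawn, the methylene end C1 bonds to C9, the carbon with the difluoromethyl group, and the oxygen end O3 bonds to C2, the carbon with the methyl group. Does anything break outright? No: each pair of atoms joined in the reactants is still joined in the product. C1-S6 drops to a single bond, and C9-C2 drops to a double bond. At the saddle point the reacting atoms form a ring of five atoms: C1, C9, C2, O3 and S6. The product holds a new five-membered ring of three carbons, one sulfur and one oxygen, and the formal charges on S6 and O3 are gone; C2 now bears O3 and its methyl group, C9 bears C1 and its difluoromethyl group. Counted from the complex of the two partners: electronic energies, gas phase, geometries from B3LYP-D3(BJ)/def2-SVP throughout. This step's barrier is 17.7 kcal/mol at B3LYP-D3(BJ)/def2-SVP and 24.2 kcal/mol at ωB97M-V/def2-TZVP: it moves by +6.5 kcal/mol. The 40 steps of its class computed alike show +6.9 kcal/mol in the median for that change, eight of ten between +5.9 kcal/mol and +7.6 kcal/mol: this step lies inside that span. The barrier at B3LYP-D3(BJ)/def2-SVP with the class's median added came within 1.0 kcal/mol of the barrier at ωB97M-V/def2-TZVP in eight of ten or more of these steps: allow for as much on a next step of the class. Tried on this step: 24.6 kcal/mol expected, 24.2 kcal/mol found at ωB97M-V/def2-TZVP: off by 0.4 kcal/mol, inside the allowance.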